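In `[H]/[N:7]=[CH:1]/C=C.C=[CH:2][CH2:3][NH2:8]>>[NH:8]=[CH2:3].C=C[CH:1]([NH2:7])[CH:2]=C` the bonds to be made are C2-C1 and H8-N7, and the bonds to be broken are C3-C2 and N8-H8. A carbon-carbon bond forms, a hydrogen-nitrogen bond forms, a carbon-carbon bond breaks, a hydrogen-nitrogen bond breaks, a carbon-nitrogen single bond becomes a double bond and a carbon-nitrogen double bond becomes a single bond: this step and the other members of its class, steps that start from two molecules, taken from a public data set and computed anew, share this pattern of bonds. For the class it counts which bonds change and which of them share an atom, nothing else in the molecules; no member has more than 10 non-hydrogen atoms.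

What are the two molecules? The imine `[H]/[N:7]=[CH:1]/C=C` derives from propenal: N7 bears one hydrogen and is double-bonded to C1, and C1 bears one hydrogen and a vinyl group. The amine `C=[CH:2][CH2:3][NH2:8]` is allylamine: N8 bears H8 and one further hydrogen and is joined to C3, a methylene carbon. C3 also bears C2, the inner carbon of a terminal vinyl group.

What changes at the carbon skeleton and at the nitrogens? The vinyl group with C2 is bonded to C3 on the left of the arrow and to C1 on the right. H8 is bonded to N8 on the left and to N7 on the right. C3-N8 rises to a double bond, and C1-N7 drops to a single bond.

Which atoms take part in the saddle point? There the reacting atoms form a ring of six atoms: C1, C2, C3, N8, H8 and N7.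

What is new in the products? In methanimine, `[CH2:3]=[NH:8]`, the methylene carbon C3 is double-bonded to N8, which keeps one hydrogen. In `C=C[CH:1]([NH2:7])[CH:2]=C`, C1 bears one hydrogen, an amino group holding H8, and two vinyl groups.

The two barriers are taken from the separated molecules; one level serves throughout, B3LYP-D3(BJ)/def2-SVP, for geometries and harmonic frequencies too; free energies are for ideal gases at 1 atm each, 298.15 K; in this class two molecules meet at the saddle point. To the electronic barrier are added the changes in zero-point energy and thermal enthalpy and the entropy term, which is minus the temperature times the change in entropy. A correction of +10.9 kcal/mol leads from this step's barrier of 55.5 kcal/mol in electronic energy to 66.4 kcal/mol in free energy. At the saddle point the two partners travel and tumble as one body; the free motion that is lost shows in the entropy term, +13.1 kcal/mol by itself. 91 steps counted for the class: a median correction of +10.5 kcal/mol, four in five between +8.4 kcal/mol and +11.7 kcal/mol; this step's correction lies inside that range. The rule to carry over: electronic barrier plus 10.5 kcal/mol gives the barrier in free energy, within 2.1 kcal/mol for at least four in five counted steps. Here: 55.5 kcal/mol plus 10.5 kcal/mol makes 66.0 kcal/mol, against 66.4 kcal/mol computed: 0.4 kcal/mol apart, inside the margin. B3LYP-D3(BJ)/def2-SVP puts this step's electronic barrier too low: on the same geometries ωB97M-V/def2-TZVP gives 67.1 kcal/mol.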